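The question is which bonds change in the step `N[C:4](N)=[NH:2].C[C:9](C)=[NH:3]>>C[C:9]1(C)[NH:2][C:4](N)(N)[NH:3]1`, and what barrier the calculation gives for it at each of two levels of theory. Each reacting carbon carries two substituents beside a carbon-nitrogen double bond. In guanidine, `[NH:2]=[C:4](N)N`, C4 bears two amino groups and is doubly bonded to N2, which carries one hydrogen. In the imine of acetone, `C[C:9](C)=[NH:3]`, C9 bears two methyl groups and is doubly bonded to N3, which also carries one hydrogen. Every atom in both molecules is formally neutral as drawn.

The steps of its class are taken from two public data sets and computed anew: those in which the same pattern of bonds between the same elements forms, breaks and changes in order.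

Here two bonds form. C9-N2 joins the carbon of the acetone imine to the doubly bonded nitrogen of guanidine, and N3-C4 joins the nitrogen of the acetone imine to the central carbon of guanidine. C9-N3 drops to a single bond, and C4-N2 drops to a single bond. No bond breaks, and the hydrogens on N2 and N3 stay where they are. The bonds of the two amino groups on C4 and of the two methyl groups on C9 are absent from the list of bonds that change. The reacting atoms are C4, N2, C9 and N3, and at the saddle point they form a ring of four atoms. The product, `C[C:9]1(C)[NH:2][C:4](N)(N)[NH:3]1`, contains a new four-membered ring in which carbon and nitrogen alternate. In it, C9 bears two methyl groups and two ring nitrogens, C4 bears two amino groups and two ring nitrogens, and N2 and N3 each bear one hydrogen and two ring carbons.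

Gas phase, electronic energies, barriers from the separated molecules; the geometries come from B3LYP-D3(BJ)/def2-SVP. The barrier of this step: 47.6 kcal/mol at B3LYP/def2-SVP; 40.8 kcal/mol at B3LYP-D3(BJ)/def2-SVP; the move, -6.8 kcal/mol. Eight of ten of the 31 steps of its class computed alike show a move between -6.9 kcal/mol and -5.5 kcal/mol, with a median of -6.5 kcal/mol: this step lies inside that span. In eight of ten or more of these steps the class's median, added to the barrier at B3LYP/def2-SVP, gave the barrier at B3LYP-D3(BJ)/def2-SVP to within 1.0 kcal/mol: on a next step of the class computed alike allow for that much. For this step the sum is 41.1 kcal/mol and the barrier at B3LYP-D3(BJ)/def2-SVP 40.8 kcal/mol: 0.3 kcal/mol apart, within the allowance; taken as it is, the barrier at B3LYP/def2-SVP misses that at B3LYP-D3(BJ)/def2-SVP by 6.8 kcal/mol; this step is one of the 31 steps counted.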